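Which bonds have to be made and broken, and between which named atoms, in `N=[C:8]=[CH2:7].NO[CH2:2][NH2:3]>>[H]/N=[CH:8]/[CH3:7].[H]/[N:3]=[CH:2]/ON`?

Two carbon-hydrogen bonds form, a carbon-hydrogen bond breaks, a hydrogen-nitrogen bond breaks, a carbon-nitrogen single bond becomes a double bond and a carbon-carbon double bond becomes a single bond: this pattern the step shares with the other members of its class, steps that start from two molecules, all from a public data set, all recomputed at one level. Membership goes by the changing bonds and by which of them share an atom, not by what else the molecules bear; the largest member has 10 non-hydrogen atoms.

What are the two molecules? One is a chain of three heavy atoms: C7 is a methylene end, doubly bonded to C8, and C8 is doubly bonded to a nitrogen that bears one hydrogen. The other is an open chain of four heavy atoms. Its C2 bears H2, one further hydrogen, N3 and an oxygen, and that oxygen carries an amino group. N3 bears H3 and one further hydrogen.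

Where do the two named hydrogens go? H2 passes from C2 to C8: C8-H2 forms and H2-C2 breaks. H3 passes from N3 to C7: C7-H3 forms and H3-N3 breaks.

What becomes of the bonds between heavy atoms? C2-N3 rises to a double bond, and C7-C8 drops to a single bond.

How do the reacting atoms stand at the saddle point? They form a ring of six atoms.

What is new in the products? C7 is now a methyl group on C8, and C8 bears the former H2 in a two-carbon imine. In the other product, C2 bears one hydrogen and the oxygen, and N3, doubly bonded to C2, bears one hydrogen.

Both barriers count from the separated molecules, at B3LYP-D3(BJ)/def2-SVP, with geometries and harmonic frequencies of that level, as ideal gases at 298.15 K and 1 atm each; in this class two molecules meet at the saddle point. Zero-point energy, thermal enthalpy and entropy all change on the way up; the first two changes, and minus the temperature times the third, make the electronic barrier a free energy of activation. This step's barrier goes from 39.6 kcal/mol in electronic energy to 49.7 kcal/mol in free energy: by +10.1 kcal/mol. Taken alone the entropy term amounts to +13.0 kcal/mol; joining two freely moving molecules into one unit at the saddle point trades translation and rotation for vibration. The class is counted over 51 steps: their median correction is +8.4 kcal/mol, and four in five of them fall between +7.5 kcal/mol and +9.2 kcal/mol; the step told here lies over that range. With 8.4 kcal/mol added, the electronic barrier met the barrier in free energy within 0.9 kcal/mol in at least four of five counted steps; the same serves for a further step of the class. For this step the sum is 48.0 kcal/mol, the computed barrier 49.7 kcal/mol: a gap of 1.7 kcal/mol, outside the margin.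

How often such an estimate holds was counted on some computed cases of the class; for further cases it may hold less often.

On the same geometries the more reliable ωB97M-V/def2-TZVP gives this step an electronic barrier of 52.1 kcal/mol.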